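Let us start from what is drawn. We have formaldehyde, `[O:9]=[CH2:3]`, with O9 doubly bonded to the methylene carbon C3 and nothing else attached. Its partner is `C=[C:6]=[CH:8][CH:5](C)N`, an allene. C6 is the central allene carbon, flanked by a terminal methylene group and by C8. C8 is joined to C5, and C5 carries a methyl group, an amino group and the hydrogen H5.

Now we read the product, `C=[C:6]([CH2:3][OH:9])/[CH:8]=[C:5](\C)N`. The bond C3-C6 forms, and O9-H5 forms as well. The bond C5-H5 breaks. C6-C8 drops to a single bond, C5-C8 rises to a double bond, and C3-O9 drops to a single bond. What comes out is a diene that bears a hydroxymethyl group on C6 and keeps the amino group and the methyl group on C5. At the saddle point the reacting atoms C3, C6, C8, C5, H5 and O9 form a ring of six atoms.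

All of this we can draw with arrows. How high is the barrier for it, and how does the number depend on the level we ask? For the bookkeeping, barriers are counted from the separated molecules; unless something else is named they are given in electronic energy, in the gas phase, at B3LYP-D3(BJ)/def2-SVP.

At the geometry's own level, the calculation gives a 19.1 kcal/mol barrier in electronic energy above the separated molecules at B3LYP-D3(BJ)/def2-SVP in the gas phase.

Next we keep these structures and take a single point with the neighbouring name. This leaves us with a 24.3 kcal/mol barrier in electronic energy above the separated molecules at B3LYP/def2-SVP//B3LYP-D3(BJ)/def2-SVP in the gas phase. Against our starting number, going from B3LYP-D3(BJ)/def2-SVP to B3LYP/def2-SVP//B3LYP-D3(BJ)/def2-SVP, in electronic energy in the gas phase, raises the barrier, counted from the separated molecules, by 5.2 kcal/mol.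

Then we turn to the third name on the board, where we find a 25.5 kcal/mol barrier in electronic energy above the separated molecules at M06-2X/def2-TZVP//B3LYP-D3(BJ)/def2-SVP in the gas phase. Here, going from B3LYP-D3(BJ)/def2-SVP to M06-2X/def2-TZVP//B3LYP-D3(BJ)/def2-SVP, in electronic energy in the gas phase, raises the barrier, counted from the separated molecules, by 6.4 kcal/mol.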